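A: Two reactions are on the board. The first reaction is `[H]/N=c1/c[n:8][cH:2]co1>>[NH-]C1=C[NH:8][C+:2]=CO1`, and the second reaction is `N[C:1]1=[C:10](N)C[N:9](N)[C:11](=O)N1>>N[C@@:1]1([C@@:10]2(N)C[N:9]2N)N[C:11]1=O`.
B: Take them one at a time. What goes into the first?
A: One molecule, `[H]/N=c1/c[n:8][cH:2]co1`. It is a six-membered ring with one oxygen and one nitrogen, N8, and two carbons lie between them on either side. The ring carbon next to the oxygen carries an exocyclic imine group, a nitrogen with one hydrogen of its own. C2 is a ring carbon bonded directly to N8, and it carries H2.
B: Which bonds change?
A: Two of them. C2-H2 breaks and N8-H2 forms. H2 moves from C2 to the neighbouring ring atom N8, and the ring itself is neither opened nor closed.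
B: What is there at the end that was not there at the start?
A: Look at `[NH-]C1=C[NH:8][C+:2]=CO1`. N8 now bears a hydrogen. C2 has none and is drawn with a formal positive charge. The exocyclic nitrogen is drawn with a formal negative charge and a single bond to the ring. The ring still counts six atoms, but one of its double bonds is drawn in a new place, from the carbon that bears the exocyclic nitrogen to its carbon neighbour; the other still runs from C2 to the carbon next to the oxygen.
B: A neutral drawing goes in and a drawing with two formal charges comes out. How high is the barrier, and from where is it counted?
A: All barriers here stand at ωB97M-V/def2-TZVP on geometries from B3LYP-D3(BJ)/def2-SVP in the gas phase; each barrier is counted from the minimum at the reactant end of the path. Zero-point and thermal terms come from the frequencies at B3LYP-D3(BJ)/def2-SVP, at 298.15 K.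
B: How high is it in each of the five kinds of energy?
A: The barrier of the first reaction, kind by kind, in kcal/mol: 93.1 (electronic energy), 88.7 (with zero-point energy), 88.9 (enthalpy), 88.4 (free energy, harmonic, 1 atm), 88.4 (free energy, low modes after Grimme, 1 M).
B: Now the other one. What goes in there?
A: Again one molecule, `N[C:1]1=[C:10](N)C[N:9](N)[C:11](=O)N1`. It is a six-membered ring too. C1 and C10 are joined by a double bond, and each carries an amino group. C10 is bonded to a methylene carbon, and that carbon is bonded to N9. N9 carries a third amino group. N9 is bonded to the carbonyl carbon C11, and a ring nitrogen with one hydrogen links C11 back to C1.
B: Which bonds change here?
A: C11-C1 forms and N9-C10 forms. N9-C11 breaks. C1-C10 drops to a single bond. At the saddle point the reacting atoms C1, C10, N9 and C11 form a ring of four atoms.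
B: And the product?
A: It is `N[C@@:1]1([C@@:10]2(N)C[N:9]2N)N[C:11]1=O`. The six-membered ring is gone, and two three-membered rings stand in its place. One holds C10, the methylene carbon and N9. The other holds C1, the ring nitrogen with its hydrogen, and C11 with the carbonyl oxygen. C1-C10 is the bond that joins the two small rings. All three amino groups sit on the atoms that bore them at the start, and C1 and C10 are drawn as stereocentres.
B: How high is this barrier, kind by kind?
A: The second reaction's barrier in kcal/mol: electronic energy 97.4; with zero-point energy 94.1; enthalpy 93.7; free energy (harmonic, 1 atm) 95.1; free energy (low modes after Grimme, 1 M) 94.9.
B: Put the two side by side. Where do they part and where do they meet?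
A: To begin, one or more of the bonds that form or break in the first reaction end at a hydrogen atom, in the second reaction none does; both start from one molecule and end as one. The drawings show further differences. One reaction keeps its ring and moves a hydrogen to the next atom. The other leaves every hydrogen on its atom and rejoins carbon and nitrogen atoms, turning one ring into two. One product is drawn with formal charges, the other without any. One starting ring holds an oxygen and an imine group, the other a carbonyl group flanked by two nitrogens and three amino groups.
B: What does zero-point energy do to each barrier?
A: In the calculation, zero-point energy shifts the first reaction's barrier by -4.4 kcal/mol and the second reaction's by -3.3 kcal/mol; 1.1 kcal/mol lies between the two steps, and the lower one is the first reaction's.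
B: And the step from enthalpy to free energy?
A: There, from enthalpy to free energy (harmonic, 1 atm) the second reaction's barrier shifts by +1.4 kcal/mol and the first reaction's by -0.5 kcal/mol; 1.9 kcal/mol lies between the two steps, and the higher one is the second reaction's.
B: How do the two zero-point steps stand among other computed reactions of their own kinds?
A: The first reaction's zero-point step, -4.4 kcal/mol, lies between the first and the last tenth of the 2,900 computed reactions from one molecule with a hydrogen among the atoms whose bonds form or break: median -3.7 kcal/mol, first and last tenth -5.5 kcal/mol and -2.6 kcal/mol. The second reaction's zero-point step, -3.3 kcal/mol, lies between the first and the last tenth of the 4,051 computed reactions from one molecule with no hydrogen among the atoms whose bonds form or break: median -1.8 kcal/mol, first and last tenth -3.3 kcal/mol and -0.8 kcal/mol.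
B: The last kind of energy in each list refers to another standard state. Does that matter here?
A: A move of the standard state from 1 atm to 1 M changes neither free-energy barrier: one species goes in and one saddle point comes out in each reaction.
B: Where does that leave the gap between the two barriers?
A: From one end of the lists to the other, in electronic energy the second reaction's barrier is the higher by 4.3 kcal/mol, in free energy (low modes after Grimme, 1 M) by 6.5 kcal/mol: the gap has grown by 2.2 kcal/mol.
B: Is the order of the two zero-point steps common among such pairs?
A: Here, as in 81 of 100 pairs of this kind, the reaction with a hydrogen among the atoms whose bonds form or break has the lower zero-point step.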